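Two bonds break in `CCS[C@@H]1C[C@H:2]2[C:7](C(=O)OC)=[CH:4][C@@H:3]1[C:9](=O)[O:6]2>>CCS[C@@H]1C[CH:2]=[C:7](C(=O)OC)[CH:4]=[CH:3]1.O=[C:9]=[O:6]`: C3-C9 and C2-O6. The step drawn here, read from left to right, is a retro-Diels-Alder loss of carbon dioxide from the bicyclic adduct of a 2-pyrone and an alkene. Reading the two sides of the drawing, C9 and O6 leave the bicycle as carbon dioxide, and O6-C9 rises to a double bond. In the ring that stays behind, which still carries the ester group on C7 and the ethylthio group, C4-C7 drops to a single bond. C3-C4 rises to a double bond, and C7-C2 rises to a double bond. No bond between new partners forms anywhere on this path.

How high is the saddle point between these two ends? Does one number describe it, whichever kind of energy is quoted? And from which minimum does the count begin?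

What follows is electronic energy at ωB97M-V/def2-TZVP on geometries from B3LYP-D3(BJ)/def2-SVP in the gas phase wherever nothing else is named, with each barrier counted from the reactant at its lowest located minimum. The calculation puts the saddle point at a barrier of 39.9 kcal/mol in electronic energy above the reactant at its lowest located minimum at ωB97M-V/def2-TZVP//B3LYP-D3(BJ)/def2-SVP in the gas phase. That is the bare electronic figure, and each further kind of energy has its own value for the same saddle point. With the vibrational ground state included, the step has a barrier of 36.9 kcal/mol in electronic energy with zero-point energy above the reactant at its lowest located minimum at ωB97M-V/def2-TZVP//B3LYP-D3(BJ)/def2-SVP in the gas phase. Passing on to the thermal terms, the step shows a barrier of 37.5 kcal/mol in enthalpy above the reactant at its lowest located minimum at ωB97M-V/def2-TZVP//B3LYP-D3(BJ)/def2-SVP in the gas phase.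

The free energy of activation is the Gibbs energy of the saddle point minus that of the reactant, with vibrational and thermal terms included. For this step the calculation has a barrier of 35.3 kcal/mol in free energy (harmonic, 1 atm) above the reactant at its lowest located minimum at ωB97M-V/def2-TZVP//B3LYP-D3(BJ)/def2-SVP in the gas phase. The treatment of the low modes is the next choice, and with it comes a barrier of 36.1 kcal/mol in free energy (low modes after Grimme, 1 atm) above the reactant at its lowest located minimum at ωB97M-V/def2-TZVP//B3LYP-D3(BJ)/def2-SVP in the gas phase. The standard state is the remaining choice. For the harmonic treatment it brings a barrier of 35.3 kcal/mol in free energy (harmonic, 1 M) above the reactant at its lowest located minimum at ωB97M-V/def2-TZVP//B3LYP-D3(BJ)/def2-SVP in the gas phase. For the Grimme treatment it brings a barrier of 36.1 kcal/mol in free energy (low modes after Grimme, 1 M) above the reactant at its lowest located minimum at ωB97M-V/def2-TZVP//B3LYP-D3(BJ)/def2-SVP in the gas phase.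

Now the starting point of the count. One molecule enters this step, so there are no separated partners to consider. All the values so far began at one minimum of the reactant. The minimum at the reactant end of the path is a zero of its own, and from it the step shows a barrier of 38.3 kcal/mol in electronic energy above the minimum at the reactant end of the path at ωB97M-V/def2-TZVP//B3LYP-D3(BJ)/def2-SVP in the gas phase.

The path ends at the diene and carbon dioxide. The step has a reaction energy in electronic energy between the minima at the two ends of the path at B3LYP-D3(BJ)/def2-SVP in the gas phase that comes to -9.5 kcal/mol. The step also has a reaction energy in electronic energy between the minima at the two ends of the path at ωB97M-V/def2-TZVP//B3LYP-D3(BJ)/def2-SVP in the gas phase that comes to -6.7 kcal/mol.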